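Here is the reaction: `O=[N+]([O-])/[CH:1]=[CH:3]\[O:5][CH2:4][C:7]#[CH:2]>>O=[N+]([O-])[C@@H:1]([CH:2]=[C:7]=[CH2:4])[CH:3]=[O:5]`. What does it take to go from the left side to the right, and how high does the energy climb on the way?

Start with what has to be made and broken: C1-C2 forms and O5-C4 breaks. Now read the left side atom by atom. C1 carries the nitro group and one hydrogen, and it is double-bonded to C3. C3 holds O5 by a single bond, O5 is joined to the methylene carbon C4, C4 is joined to C7, and C7 is tied to the terminal carbon C2 by a triple bond. So the six atoms C1, C3, O5, C4, C7 and C2 make one open chain, with C1 and C2 as its two ends. The new bond joins those ends, and the break at O5-C4 cuts the chain in its middle.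

On the right side, the nitro group still sits on C1, which now holds C2, C3 and one hydrogen as well. C3 is a carbonyl carbon, and C2, C7 and C4 form a row of three carbons joined by two double bonds, with C4 as the methylene end. Reading across the two sides, C3-O5 rises to a double bond, C1-C3 drops to a single bond, C4-C7 rises to a double bond, and C7-C2 goes from triple to double.

As drawn, from left to right, this step is a propargyl Claisen-type [3,3]-sigmatropic rearrangement to an allene.

For the energies, barriers are counted from the minimum at the reactant end of the path; unless something else is named they are given in electronic energy, in the gas phase, at B3LYP-D3(BJ)/def2-SVP. For the bonds, bond orders are Wiberg bond orders in the IAO basis.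

On the climb, the two distances to watch are C1-C2 and O5-C4. 25% into the stretch of the path in which the bonds change, the electronic energy at B3LYP-D3(BJ)/def2-SVP in the gas phase stands at 23.0 kcal/mol above the minimum at the reactant end of the path; C1-C2 is 2.25 Å long (bond order 0.20), O5-C4 is 1.60 Å long (0.73).

Where does the transition state lie? The transition state comes at 40% of the stretch of the path in which the bonds change.

How high does it stand? The reactant faces a 26.3 kcal/mol barrier in electronic energy above the minimum at the reactant end of the path at B3LYP-D3(BJ)/def2-SVP in the gas phase. Beside it stands a 29.5 kcal/mol barrier in electronic energy above the minimum at the reactant end of the path at ωB97M-V/def2-TZVP//B3LYP-D3(BJ)/def2-SVP in the gas phase.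

How far have the bond changes come at that summit? Judged by how far the bond changes have come at the transition state, 39% on average (under 40% early, over 60% late), the transition state is early; the per cent of the stretch says where it lies on the way, which is another measure. Along the path the bonds change in one stage.

Beyond the transition state, look again at C1-C2 and O5-C4. 75% into the stretch of the path in which the bonds change, the electronic energy at B3LYP-D3(BJ)/def2-SVP in the gas phase stands at 6.3 kcal/mol above the minimum at the reactant end of the path; C1-C2 is 1.66 Å long (bond order 0.86), O5-C4 is 2.09 Å long (0.15). At 75% of that stretch the path is not yet at its end: the energy there lies 27.7 kcal/mol above the minimum at the product end of the path. The step as a whole has a reaction energy of -21.4 kcal/mol in electronic energy between the minima at the two ends of the path at B3LYP-D3(BJ)/def2-SVP in the gas phase.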